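`C[C:6]1(C)[O:7][CH:4]=[C:8]1C(=O)C(F)(F)F>>C[C:6](C)=[C:8](C(=O)C(F)(F)F)[CH:4]=[O:7]`

`CCC(=O)[C:8]1=[CH:4][O:7][C:6]1(C)C>>CCC(=O)[C:8]([CH:4]=[O:7])=[C:6](C)C`

The two reactions shown share their class: either one, taken from left to right as drawn, is a four-electron ring opening of a 2H-oxete.

A single group is swapped between the two structures: the trifluoroacetyl member has a trifluoroacetyl group on C8, and the propanoyl member has a propanoyl group there. On the left-hand side of each reaction stands a four-membered ring of C6, O7, C4 and C8. C6 carries two methyl groups, C4 carries one hydrogen, and a double bond joins C4 and C8. On the right-hand side the ring is gone: an open-chain molecule has an aldehyde end made up of C4 and O7, and C8 bears that aldehyde carbon and the swapped group. The bond changes are the same in both members. O7-C6 breaks. O7-C4 rises to a double bond. C8-C6 rises to a double bond. C4-C8 drops to a single bond. The swapped group stands directly on C8, an atom whose bonds change, on both sides of each reaction. Its carbonyl carbon is bonded to C8 in both members. The part that differs is the end of that group: a trifluoromethyl group in the trifluoroacetyl member, an ethyl group in the propanoyl member. The carbonyl carbon stands between that end and C8.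

For both members the reaction energy is taken between the reactant and the product, each at its lowest located minimum, right-hand side less left-hand side; the same structures, those optimised in the gas phase, are used in both media; the four reaction energies are electronic energies, computed at B3LYP-D3(BJ)/def2-SVP; a difference of 1.0 kcal/mol or less is too close to call; above that, the lower reaction energy is the more negative or less positive one. For the reaction energy in the gas phase the calculation returns -13.3 kcal/mol for the trifluoroacetyl member and -16.0 kcal/mol for the propanoyl member; the two differ by 2.7 kcal/mol, with the propanoyl member the lower. The reaction energies in a conductor-like polarizable continuum model of toluene are -13.4 kcal/mol (the trifluoroacetyl member) and -16.5 kcal/mol (the propanoyl member); the propanoyl member's reaction energy is the lower of the two, by 3.1 kcal/mol. On paper, the propanoyl member's reaction forwards and the trifluoroacetyl member's backwards add up to an exchange, whose energy is the propanoyl member's reaction energy less the trifluoroacetyl member's. Between the gas phase and the conductor-like model of toluene the shifts in reaction energy are -0.1 kcal/mol for the trifluoroacetyl member, -0.5 kcal/mol for the propanoyl member; with its sign, the difference is -2.7 kcal/mol before and -3.1 kcal/mol after the change, 0.4 kcal/mol apart. In this class, where 368 pairs of 264 reactions are counted, 0.3 kcal/mol is the median size of a difference's change, 0.5 kcal/mol that of a reaction energy's shift; in eight pairs out of ten the change is 0.6 kcal/mol or less; a lower member can be named in the gas phase in 303 pairs: in the conductor-like model of toluene the same member is lower in 295, the other in none, and the call is too close in 8; that count includes this pair. If a further pair from the class is to be judged, carry the difference in the gas phase over unchanged; eight times out of ten the difference in the conductor-like model of toluene lies within 0.6 kcal/mol of that; of the 303 ranked pairs the ranking survives in 295; the 0.3 kcal/mol of a difference compares with 0.5 kcal/mol for a reaction energy on its own: larger, though not double; what is measured is the change of medium, not the error of the continuum model. Held against that rule, this pair's difference changes by 0.4 kcal/mol, within the rule's 0.6 kcal/mol; the propanoyl member stays the lower member, in the gas phase and in the conductor-like model of toluene.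

How often such an estimate holds was counted on some computed cases of the class; for further cases it may hold less often.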